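In the drawing `COC[C:1]1=[C:2](C(=O)OC)[C@H:9]2CC[C@@H:7]1[C:4]2=[O:5]>>COC[C:1]1=[CH:7]CC[CH:9]=[C:2]1C(=O)OC.[C-:4]#[O+:5]`, the reacting carbons C7 and C9 each carry one hydrogen, and both are joined to the carbonyl carbon C4, which holds O5 by a double bond. C7 is bonded as well to C1, which bears a methoxymethyl group, and C9 is bonded to C2, which bears a methyl ester group. C1 and C2 are linked to each other by a carbon-carbon double bond, the one such bond of the reactant. A chain of two methylene groups runs from C7 to C9, so these two atoms are connected by three routes: through C4, through C1 and C2, and through the methylene groups. The reactant is a ketone, and C7 and C9 are its two stereocentres. In the reaction, C9-C4 and C7-C4 break, and C4 departs with O5 as carbon monoxide, in which C4-O5 rises to a triple bond. In the ring left behind, C9-C2 rises to a double bond, as does C1-C7, and C2-C1 drops to a single bond. C7 and C9 now each bear one hydrogen and two ring carbons, one of them through the new double bond. Of this reaction's class 33 reactions are computed by us and summarised on a card (the numbers of one class's reactions, counted together); each is, as drawn, a cheletropic loss of carbon monoxide from a cyclic ketone to a diene; without exception they start from a 7-norbornenone with groups on both carbons of the double bond; each holds 15 to 19 non-hydrogen atoms in all. All energies here are electronic, at ωB97M-V/def2-TZVP//B3LYP-D3(BJ)/def2-SVP in the gas phase, and a barrier is measured from the minimum at the reactant end of the path. The card's median barrier is 38.1 kcal/mol, and eight of ten of its barriers lie between 35.6 kcal/mol and 39.3 kcal/mol. Tried on its own members, each left out in turn, the median of the others misses the calculated barrier by 1.2 kcal/mol on the mean; 82% of these estimates lie within two kcal/mol. Left out in its turn, this reaction is given 38.1 kcal/mol. This reaction's own calculation finds a barrier of 38.2 kcal/mol. Against the card's middle eight tenths this barrier lies inside the span. The estimate came out 0.1 kcal/mol too low, a miss smaller than the card's mean error of 1.2 kcal/mol. The two breaking bonds go by length on the card: the shorter of each reaction with the shorter ones, the longer with the longer; at the saddle point, eight of ten of the card's reactions show the shorter breaking bond (C9-C4 here) at 1.96 Å to 2.10 Å; estimate 2.05 Å, calculation 2.06 Å; eight of ten of the card's reactions show the longer breaking bond (C7-C4 here) at 2.11 Å to 2.27 Å; estimate 2.15 Å, calculation 2.18 Å.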